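`O=c1o[cH:8][cH:1][cH:3][c:5]1C(F)(F)F.[CH:7]#[CH:9]>>O=C1O[C@H:8]2[CH:1]=[CH:3][C@:5]1(C(F)(F)F)[CH:7]=[CH:9]2`

`O=c1o[cH:8][cH:1][cH:3][c:5]1C(F)(F)F.OC[C:9]#[CH:7]>>O=C1O[C@H:8]2[CH:1]=[CH:3][C@:5]1(C(F)(F)F)[CH:7]=[C:9]2CO`

The two reactions drawn here belong to one class: read from left to right, each is a Diels-Alder reaction of a 2-pyrone with an alkyne.

What stays the same in the hydrogen member and the hydroxymethyl member is the pyrone: a six-membered lactone ring of one oxygen and five carbons, with a trifluoromethyl group on C5, the ring carbon next to the carbonyl carbon. C8, at the other end of the diene, is bonded to the ring oxygen, and C3 and C1 lie between C5 and C8. The partner in each case is an alkyne with the triple bond C7-C9. In the hydrogen member it is ethyne, with a hydrogen on each of C7 and C9; in the hydroxymethyl member it is propargyl alcohol, with a hydrogen on C7. Two bonds form in each reaction, C5-C7 and C8-C9, and none is drawn as breaking. C3-C1 rises to a double bond. C5-C3 drops to a single bond, as does C1-C8. C7-C9 is a double bond in the product. The one group that is changed stands on C9, an atom that gains a bond: a hydrogen in the hydrogen member, a hydroxymethyl group in the hydroxymethyl member. Each product is a bridged bicyclic lactone, in which the carbonyl carbon and the ring oxygen form a two-atom bridge between C5 and C8.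

No structure is optimised anew for either level: the geometries are those of B3LYP-D3(BJ)/def2-SVP; every barrier below is an electronic energy in the gas phase; either member's barrier starts from the separated molecules; a gap is called only where it is larger than 1.0 kcal/mol.

The hydrogen member comes to a barrier of 17.9 kcal/mol at B3LYP-D3(BJ)/def2-SVP, the hydroxymethyl member to one of 15.0 kcal/mol; between the two lies a gap of 2.9 kcal/mol, the hydroxymethyl member being the lower.

The barriers at B3LYP-D3(BJ)/def2-TZVP are 21.5 kcal/mol for the hydrogen member and 20.0 kcal/mol for the hydroxymethyl member; the hydroxymethyl member's is the lower by 1.5 kcal/mol.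

The change from B3LYP-D3(BJ)/def2-SVP to B3LYP-D3(BJ)/def2-TZVP moves the hydrogen member's barrier by +3.6 kcal/mol and the hydroxymethyl member's by +5.0 kcal/mol; with its sign, as the hydroxymethyl member's barrier less the hydrogen member's, the gap reads -2.9 kcal/mol and then -1.5 kcal/mol: a move of 1.4 kcal/mol.

Over 533 counted pairs, made of 315 reactions of this class, barriers move by 3.7 kcal/mol in the median, gaps by 0.5 kcal/mol, each taken without its sign; in eight of ten pairs the gap moves by 1.0 kcal/mol at most; among the 344 pairs with a called gap at B3LYP-D3(BJ)/def2-SVP the order is the same at B3LYP-D3(BJ)/def2-TZVP for 296, the other way round for none and too close to call for 48; this pair is among those counted.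

As for a further pair of this class, the estimate of the gap at B3LYP-D3(BJ)/def2-TZVP is the gap at B3LYP-D3(BJ)/def2-SVP, to within 1.0 kcal/mol in eight cases of ten; a barrier by itself moves by 3.7 kcal/mol in the median, at least twice as far as a gap (0.5 kcal/mol); these numbers leave aside how near either level comes to the truth.

With 1.4 kcal/mol, the move of this pair's gap lies beyond the 1.0 kcal/mol that eight of ten keep; the hydroxymethyl member has the lower barrier at B3LYP-D3(BJ)/def2-SVP and at B3LYP-D3(BJ)/def2-TZVP alike: the order holds.

How often such an estimate holds was counted on some computed cases of the class; for further cases it may hold less often.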